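`C[C:7](C)=[O+:2][O-:5].FC(F)(F)c1cccc(C[OH:6])c1`

The carbon C7 carries two methyl groups and is doubly bonded to O2, which bears a formal positive charge. O2 is joined to O5, the terminal oxygen, which bears a formal negative charge and holds no hydrogen. In the second molecule, O6 holds H6 and sits on a methylene group attached to a benzene ring, and a trifluoromethyl group stands meta to that methylene on the ring. The reaction as drawn is `C[C:7](C)=[O+:2][O-:5].FC(F)(F)c1cccc(C[OH:6])c1>>C[C:7](C)([O:2][OH:5])[O:6]Cc1cccc(C(F)(F)F)c1`. As drawn, from left to right, this step is a gas-phase addition of the O-H bond of a single water or alcohol molecule across a carbonyl oxide.

Comparing the two sides of the drawing gives the changes. C7-O6 forms, O5-H6 forms and O6-H6 breaks, so H6 passes from O6 to O5 while O6 becomes attached to C7. Two bonds form and one breaks in the same step. C7-O2 drops to a single bond, and the formal charges on O2 and O5 are gone from the drawing. In the product, C7 carries four single bonds: two to the methyl groups, one to O2 and one to O6. O2 stays joined to O5, which now ends in H6, and O6 keeps its methylene group. The ring, the trifluoromethyl group and the two methyl groups take part in none of the drawn changes. What the drawing leaves open is the course of these changes along the path.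

The level is B3LYP-D3(BJ)/def2-SVP in the gas phase and the energies are given in electronic energy, unless something else is named; a barrier is counted from the complex of the two partners. In the same way, the bond orders are of Wiberg's kind, in the IAO basis and the charges are IAO charges.

Attention goes to O6 and H6, and to the two atoms that are to receive new bonds, C7 and O5. 1% into the stretch of the path in which the bonds change, the electronic energy at B3LYP-D3(BJ)/def2-SVP in the gas phase stands at 9.4 kcal/mol above the complex of the two partners; C7-O6 is 2.39 Å long (bond order 0.09), O5-H6 is 1.64 Å long (0.17), O6-H6 is 1.01 Å long (0.71).

Where on the path does the transition state lie? The transition state lies at 31% of the stretch of the path in which the bonds change. For this point the calculation finds a barrier in electronic energy above the complex of the two partners at B3LYP-D3(BJ)/def2-SVP in the gas phase that comes to 13.1 kcal/mol. Beside it stands a barrier in electronic energy above the complex of the two partners at ωB97M-V/def2-TZVP//B3LYP-D3(BJ)/def2-SVP in the gas phase that comes to 12.9 kcal/mol.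

How far have the three drawn bonds come at the transition state? The three forming and breaking bonds have made 31% of their change in bond order at the transition state, on average: by that measure (under 40% early, over 60% late) it is early; where it lies on the way, in per cent of the stretch, is another measure.

Do O5-H6 and O6-H6, the two bonds at H6, change together or one after the other? Along the path O5-H6 and O6-H6 change together. In the computed path, O5-H6 is half changed at 36% of the stretch of the path in which the bonds change, and O6-H6 is half changed at 36% of that stretch.

And the bond at C7? C7-O6 is half changed at 42% of that stretch.

The bond to look at next is O5-H6, with O6-H6 beside it. 49% into the stretch of the path in which the bonds change, the electronic energy at B3LYP-D3(BJ)/def2-SVP in the gas phase stands at 5.7 kcal/mol above the complex of the two partners; C7-O6 is 1.95 Å long (bond order 0.54), O5-H6 is 1.02 Å long (0.67), O6-H6 is 1.50 Å long (0.21). At 49% of that stretch the path is not yet at its end: the energy there lies 26.4 kcal/mol above the minimum at the product end of the path. The calculation finds a -20.7 kcal/mol reaction energy in electronic energy between the minima at the two ends of the path at B3LYP-D3(BJ)/def2-SVP in the gas phase.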